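The cyclopentyl member: `C1CCC(/[CH:3]=[CH:1]/[O:5][CH2:6][C:8]#[CH:7])C1>>C1CCC([C@H:3]([CH:7]=[C:8]=[CH2:6])[CH:1]=[O:5])C1`

The ethoxycarbonyl member: `CCOC(=O)/[CH:3]=[CH:1]/[O:5][CH2:6][C:8]#[CH:7]>>CCOC(=O)[C@H:3]([CH:7]=[C:8]=[CH2:6])[CH:1]=[O:5]`

Taken from left to right as drawn, the one reaction is a propargyl Claisen-type [3,3]-sigmatropic rearrangement to an allene and so is the other.

The one swap is the group on C3: a cyclopentyl ring in the cyclopentyl member, an ethoxycarbonyl group in the ethoxycarbonyl member. Left-hand side of both: an open chain in which O5 joins C1 to the methylene carbon C6, C1 is double-bonded to C3, and C6 carries the alkyne made of C8 and the terminal carbon C7. Right-hand side of both: an aldehyde, with C1 as its carbonyl carbon and O5 as its oxygen, and an allene made of C7, C8 and C6. What's new on the right-hand side: the C3-C7 bond forms. What's gone: O5-C6 breaks. C1-O5 rises to a double bond and C3-C1 drops to a single bond. C6-C8 rises to a double bond, and C8-C7, triple on the left-hand side, is double on the right-hand side. Where the changed group sits: directly on C3, an atom whose bonds change, on both sides of each reaction. On the right-hand side C3 holds that group, a hydrogen, C1 and C7.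

The same structures, optimised at B3LYP-D3(BJ)/def2-SVP, are used for both kinds of energy, and the harmonic frequencies come from that level; one definition serves both members: right-hand side less left-hand side, taken between the reactant and the product, each at its lowest located minimum; two reaction energies within 1.0 kcal/mol of each other are too close to call; otherwise the more negative one is named as the lower; the four reaction energies are computed at B3LYP-D3(BJ)/def2-SVP for the gas phase; in the free energies the temperature is 298.15 K and each molecule is an ideal gas at 1 atm. For the reaction energy in electronic energy the calculation returns -25.6 kcal/mol for the cyclopentyl member and -15.9 kcal/mol for the ethoxycarbonyl member: the cyclopentyl member is lower in reaction energy by 9.7 kcal/mol. The cyclopentyl member's reaction energy in free energy amounts to -27.2 kcal/mol, the ethoxycarbonyl member's to -18.2 kcal/mol; the two differ by 9.0 kcal/mol, with the cyclopentyl member the lower. Run the ethoxycarbonyl member's reaction forwards and the cyclopentyl member's backwards, on paper: the energy of that exchange is the ethoxycarbonyl member's reaction energy less the cyclopentyl member's. Between electronic energy and free energy the shifts in reaction energy are -1.6 kcal/mol for the cyclopentyl member, -2.3 kcal/mol for the ethoxycarbonyl member; the difference between the two changes by 0.7 kcal/mol, from +9.7 kcal/mol to +9.0 kcal/mol. In this class, where 79 pairs of 54 reactions are counted, the median sizes are 1.2 kcal/mol for the shift of a reaction energy and 0.9 kcal/mol for the change of a difference; in eight pairs out of ten the change stays at 1.5 kcal/mol or less; of 69 pairs with a lower member in electronic energy, that member is still the lower in free energy in 67, the other one in none, and the call is too close in 2; this pair was itself counted. If a further pair from the class is to be judged, the difference in free energy can be put equal to the one in electronic energy, a rule that is off by 1.5 kcal/mol or less eight times out of ten; of the 69 ranked pairs the ranking survives in 67; the 0.9 kcal/mol of a difference compares with 1.2 kcal/mol for a reaction energy on its own: larger, though not double; agreement between the two settings is counted; the accuracy of the harmonic treatment is a separate matter. This pair's own difference changes by 0.7 kcal/mol between the two settings, within the rule's 1.5 kcal/mol; and the cyclopentyl member keeps the lower reaction energy from electronic energy to free energy.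

How often such an estimate holds was counted on some computed cases of the class; for further cases it may hold less often.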